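Let us start with what the forecaster has in front of it: the two structures, the bonds that change, the level, the medium and the question put to it. What it lacks is every number of the calculation, so it has to reason from the drawing alone, the way we do at this board.

The step drawn here, read from left to right, is a [2+2] cycloaddition of two ketenes to a 4-alkylidene beta-lactone (the diketene type). To put names on the board: partner A is `CO[CH:2]=[C:8]=O`, which bears C2 and C8, and partner B is `CC(Cl)=[C:6]=[O:1]`, which bears O1 and C6. In partner A, C2 carries the methoxy group and a hydrogen, and C8 is the carbonyl carbon. In partner B, C6 is the carbonyl carbon, O1 is its oxygen, and the chlorine and the methyl group stand on the neighbouring carbon. Two bonds form, C2-C6 and C8-O1. The product holds a four-membered ring with one oxygen in it, a carbonyl group on the ring, and an exocyclic double bond to the carbon that bears the chlorine and the methyl group.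

Now the forecaster's line of thought. The forecaster reasoned that the methoxy group should make C2 the nucleophilic end of partner A, but it mistook the cause: C2 is the nucleophilic end because of donation from that ketene's own carbonyl oxygen. It reasoned that the chlorine should make C6 the electrophilic site of partner B. The forecaster expected C2 to attack C6 first. It argued that O1 would turn nucleophilic only once negative charge had built up on it, so C8-O1 should trail behind C2-C6. The forecaster pictured a saddle point with C2-C6 as a partial bond and C8-O1 still long. The forecaster thought that the matching of donor and acceptor should help the barrier, and that bending both partners would still cost energy. The forecaster inferred a barrier from that balance. It reasoned that the two forming bonds would average out near the middle of their change, so the transition state should be central.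

Now we open the calculation and go to the saddle point, which has a single imaginary frequency of 296i cm-1. Take the carbon-carbon contact: the optimised structure has C2-C6 at 2.10 Å at the transition state. The forecast of 2.05 Å for C2-C6 is 0.05 Å shorter than the calculated value and counts as a hit. The ring closure through oxygen comes next, with C8-O1 at 2.31 Å. The forecast of 2.45 Å for C8-O1 is 0.14 Å longer than the calculated value and counts as a hit. For a yardstick we glance at the finished ring, with C2-C6 at 1.52 Å at the product end of the path and C8-O1 at 1.40 Å.

One convention belongs on the board now: by bond order is meant the Wiberg bond order in the IAO basis, by charge the IAO charge, at B3LYP-D3(BJ)/def2-SVP. For the two new contacts the saddle point carries a bond order of 0.32 for C2-C6 at the transition state and a bond order of 0.13 for C8-O1. The two old multiple bonds in the reacting units stand at a bond order of 1.33 for C2-C8 and a bond order of 1.66 for C6-O1. Set against the whole way from start to finish, C2-C6 has made 33% of its change in bond order, and C8-O1 has made 14% of its change in bond order. On average the two forming bonds stand at 23% of their change in bond order. The blind forecast that the transition state would be central does not hold: the saddle point is early.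

As for how the path runs, along the path the bonds change in one stage, and along the path C2-C6 changes before C8-O1. Look at the atoms in motion at the saddle point: C2-C6 makes up 57% of the stretching of the two forming bonds in the imaginary mode, and C8-O1 makes up 43% of the stretching of the two forming bonds in the imaginary mode. Next we follow the electrons between the two molecules. Partner A has given up 0.28 e of charge at the transition state, and partner B has taken up 0.28 e of charge at the transition state.

Energies come next, and one convention covers them: unless something else is named, an energy here is an enthalpy at ωB97M-V/def2-TZVP on geometries from B3LYP-D3(BJ)/def2-SVP in the gas phase, and a barrier is counted from the complex of the two partners. For the frontier orbitals, paired across the two molecules, the gap from the HOMO of partner A to the LUMO of partner B at B3LYP-D3(BJ)/def2-SVP, 3.8 eV, is smaller than the gap from the HOMO of partner B to the LUMO of partner A at B3LYP-D3(BJ)/def2-SVP, 4.5 eV. What does it cost to bend each partner into its saddle-point shape? The electronic distortion energy of partner B at B3LYP-D3(BJ)/def2-SVP in the gas phase, 13.4 kcal/mol, is larger than that of partner A, 10.6 kcal/mol. Set against that cost stands an electronic interaction energy of -16.7 kcal/mol between the two distorted partners at the transition state at B3LYP-D3(BJ)/def2-SVP in the gas phase. Over the whole step the calculation has a -41.4 kcal/mol reaction energy in enthalpy between the minima at the two ends of the path at ωB97M-V/def2-TZVP//B3LYP-D3(BJ)/def2-SVP in the gas phase.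

How high is the climb from the complex of the two partners? Keeping the structures of the saddle point and of the minima on both sides as B3LYP-D3(BJ)/def2-SVP gave them, the barrier in enthalpy above the complex of the two partners in the gas phase is 11.9 kcal/mol at B3LYP-D3(BJ)/def2-SVP, 11.4 kcal/mol at B3LYP/6-31G(d), 9.9 kcal/mol at B3LYP-D3(BJ)/6-31G(d), 12.2 kcal/mol at B3LYP-D3(BJ)/def2-TZVP and 13.2 kcal/mol at ωB97M-V/def2-TZVP. The blind forecast of 22.0 kcal/mol for the barrier in enthalpy above the complex of the two partners at ωB97M-V/def2-TZVP//B3LYP-D3(BJ)/def2-SVP in the gas phase lies 8.8 kcal/mol over the calculated value.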